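`CO[C:9]([CH2:5][CH2:4][C:2](F)=[CH2:6])=[CH2:1]`

A methoxy group sits on C9 and a fluorine on C2, and each of these two carbons carries a double bond to a methylene end, C1 and C6 respectively. Between them runs a chain of two methylene carbons, C5 and C4, with C5 attached to C9 and C4 attached to C2. The step as drawn is `CO[C:9]([CH2:5][CH2:4][C:2](F)=[CH2:6])=[CH2:1]>>CO[C:9](=[CH2:5])[CH2:1][CH2:6][C:2](F)=[CH2:4]`. C6-C1 forms and C4-C5 breaks, while C5-C9 and C2-C4 each rise to a double bond and C9-C1 and C6-C2 each drop to a single bond. At the transition state the six reacting atoms form a ring with the chair shape.

The step drawn here, read from left to right, is a Cope rearrangement. The molecules on the two sides of this step are the same, though atoms have changed places: the step is degenerate.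

The forecaster reasoned that the two sides should be one compound with its carbons exchanged. It concluded that the reaction energy should vanish. The forecaster pictured radical-like character on C9 and C2 at the saddle point. It expected the methoxy group to delocalize that character and to lower the barrier below that of the unsubstituted parent diene. It thought the fluorine would give a weaker further lowering. The forecaster assumed a parent-type chair barrier as the start and expected both groups to bring the estimate down from there.

Both quantities need a stated reference. The level is ωB97M-V/def2-TZVP//B3LYP-D3(BJ)/def2-SVP in the gas phase, the energies are given in electronic energy and a barrier is counted from the reactant at its lowest located minimum, unless something else is named. The calculation finds a 43.2 kcal/mol barrier in electronic energy above the reactant at its lowest located minimum at ωB97M-V/def2-TZVP//B3LYP-D3(BJ)/def2-SVP in the gas phase. As to the height of the climb, the blind forecast of 29.0 kcal/mol for the barrier in electronic energy above the reactant at its lowest located minimum at ωB97M-V/def2-TZVP//B3LYP-D3(BJ)/def2-SVP in the gas phase came out 14.2 kcal/mol too low.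

Keeping the geometries and changing the method gives a series of figures. The barrier in electronic energy above the reactant at its lowest located minimum in the gas phase, always with the saddle point and the minima on both sides as optimised at B3LYP-D3(BJ)/def2-SVP, comes to 38.1 kcal/mol at B3LYP-D3(BJ)/def2-SVP, 40.9 kcal/mol at M06-2X/6-31G(d), 43.5 kcal/mol at ωB97X-D/def2-SVP and 43.2 kcal/mol at ωB97M-V/def2-TZVP. Two of these entries can be set against the method that supplied the geometries. From B3LYP-D3(BJ)/def2-SVP to M06-2X/6-31G(d)//B3LYP-D3(BJ)/def2-SVP the barrier, counted from the reactant at its lowest located minimum, rises by 2.8 kcal/mol; both barriers are in electronic energy in the gas phase. Likewise, from B3LYP-D3(BJ)/def2-SVP to ωB97X-D/def2-SVP//B3LYP-D3(BJ)/def2-SVP the barrier, counted from the reactant at its lowest located minimum, rises by 5.4 kcal/mol; both barriers are in electronic energy in the gas phase.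

What remains is where the step leads. The path ends with a reaction energy of -5.3 kcal/mol in electronic energy between the minima at the two ends of the path at ωB97M-V/def2-TZVP//B3LYP-D3(BJ)/def2-SVP in the gas phase. The same path carries a reaction energy of -5.4 kcal/mol in electronic energy between the minima at the two ends of the path at B3LYP-D3(BJ)/def2-SVP in the gas phase. The two compounds show a reaction energy of 0.0 kcal/mol in electronic energy between the reactant and the product, each at its lowest located minimum at ωB97M-V/def2-TZVP//B3LYP-D3(BJ)/def2-SVP in the gas phase. The blind forecast of 0.0 kcal/mol for the reaction energy in electronic energy between the reactant and the product, each at its lowest located minimum at ωB97M-V/def2-TZVP//B3LYP-D3(BJ)/def2-SVP in the gas phase came out exactly right, which counts as a hit.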